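The bonds to make and break stand in `c1cc([C:8](c2ccoc2)=[O+:9][O-:2])co1.C[OH:6]>>C[O:6][C:8](c1ccoc1)(c1ccoc1)[O:9][OH:2]`: C8-O6 forms, O2-H6 forms, and O6-H6 breaks. The step drawn here, read from left to right, is an addition of the O-H bond of a single water or alcohol molecule across a carbonyl oxide, computed in the gas phase. Partner A is `[O-:2][O+:9]=[C:8](c1ccoc1)c1ccoc1`, which bears O2, C8 and O9, and partner B is `C[OH:6]`, which bears H6 and O6.

I read the drawing. C8 carries two five-membered rings, each with one ring oxygen, and a double bond to O9. O9 bears the formal plus charge. Its neighbour O2 bears the formal minus charge. C8-O9 drops to a single bond. H6 has to pass from O6 to O2, and O2 stands two bonds away from C8. So I have open questions. Does the path pause anywhere on the way? What does the saddle point look like? Which partner gives electrons?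

I take the path. The path has a single stage. At the saddle point, the optimised structure has lengths of 2.01 Å for C8-O6 and 1.31 Å for O2-H6 and 1.15 Å for O6-H6 at the transition state. I look at its motion next. The calculation finds a single imaginary frequency of 803i cm-1. Here, O2-H6 makes up 56% of the stretching of the three forming and breaking bonds in the imaginary mode, and O6-H6 makes up 41% of the stretching of the three forming and breaking bonds in the imaginary mode. Does H6 leave O6 as it arrives at O2? Along the path O2-H6 and O6-H6 change together.

Now I need a measure of progress: by bond order is meant the Wiberg bond order in the IAO basis, by charge the IAO charge, at B3LYP-D3(BJ)/def2-SVP. How far has each bond come? C8-O6 has made 35% of its change in bond order at the transition state, O2-H6 has made 38% of its change in bond order, and O6-H6 has made 36% of its change in bond order. Where does the saddle point lie between the two ends? The transition state is early.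

Back to the electrons. I compare the frontier orbitals of the two partners. The gap from the HOMO of partner A to the LUMO of partner B at B3LYP-D3(BJ)/def2-SVP, 7.3 eV, is larger than the gap from the HOMO of partner B to the LUMO of partner A at B3LYP-D3(BJ)/def2-SVP, 4.9 eV.

Now for the energies. The setting, unless another is named: free energy (low modes after Grimme, 1 atm), ωB97M-V/def2-TZVP//B3LYP-D3(BJ)/def2-SVP, the gas phase, with a barrier measured from the complex of the two partners. What does it cost to bend each partner into shape? The electronic distortion energy of partner B at B3LYP-D3(BJ)/def2-SVP in the gas phase, 14.2 kcal/mol, is smaller than that of partner A, 18.6 kcal/mol. How strongly do the two bent partners attract each other? I find an electronic interaction energy of -35.4 kcal/mol between the two distorted partners at the transition state at B3LYP-D3(BJ)/def2-SVP in the gas phase.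

How high is the climb? The calculation gives a 10.0 kcal/mol barrier at ωB97M-V/def2-TZVP//B3LYP-D3(BJ)/def2-SVP in the gas phase, in free energy (low modes after Grimme, 1 atm), above the complex of the two partners. Where does the step end? It closes with a reaction energy of -25.7 kcal/mol at ωB97M-V/def2-TZVP//B3LYP-D3(BJ)/def2-SVP in the gas phase, in free energy (low modes after Grimme, 1 atm), between the minima at the two ends of the path.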